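Trust only what is drawn: `CC(C)(c1ccc(F)cc1)[C:1]#[CH:3].C[S:9][OH:4]>>CC(C)(c1ccc(F)cc1)/[CH:1]=[CH:3]/[S@:9](C)=[O:4]`. C1 carries a quaternary carbon, and that carbon holds two methyl groups and a phenyl ring with fluorine at the para position. C3, the other alkyne carbon, carries one hydrogen. On the other molecule, S9 holds a methyl group and O4, and O4 holds H4. On the right of the arrow, the former H4 sits on C1, S9 sits on C3 and keeps its methyl group, and O4 is double-bonded to S9. C1-C3 is drawn triple on the left and double on the right. Two bonds must form, C1-H4 and C3-S9, and one must break, O4-H4.

The step drawn here, read from left to right, is a syn addition of a sulfenic acid to an alkyne over five centres, giving the vinyl sulfoxide. The drawing leaves open what these changes cost and how they are timed. Here the level is B3LYP-D3(BJ)/def2-SVP in the gas phase, energies are told in electronic energy and a barrier is measured from the complex of the two partners, save where something else is named. By bond order is meant the Wiberg bond order in the IAO basis.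

Take H4 and S9. Where do they stand relative to C1 and C3? In the calculation, 26% into the stretch of the path in which the bonds change, the electronic energy at B3LYP-D3(BJ)/def2-SVP in the gas phase stands at 15.9 kcal/mol above the complex of the two partners; C1-H4 is 1.76 Å long (bond order 0.12), C3-S9 is 2.55 Å long (0.18), O4-H4 is 1.01 Å long (0.74).

Where, then, does the transition state lie? The transition state comes at 45% of the stretch of the path in which the bonds change. Is that position early or late, and by what measure? Judged by how far the bond changes have come, the transition state is early. How high is it? The calculation finds a barrier of 19.9 kcal/mol in electronic energy above the complex of the two partners at B3LYP-D3(BJ)/def2-SVP in the gas phase. Beside it stands a barrier of 22.9 kcal/mol in electronic energy above the complex of the two partners at ωB97M-V/def2-TZVP//B3LYP-D3(BJ)/def2-SVP in the gas phase.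

Along the path the bonds change in one stage. Next, H4 itself, the atom that must pass from O4 to C1. Do O4-H4 and C1-H4 change one after the other, or in the same motion? Along the path O4-H4 and C1-H4 change together. Where does each of these two bonds reach the midpoint of its change? O4-H4 reaches half of its change at 47% of the stretch of the path in which the bonds change, and C1-H4 reaches half of its change at 48% of that stretch. And at the transition state itself, which of the two stands further along? At the transition state, O4-H4 and C1-H4 are about equally far along. What of C3-S9, the other new bond? C3-S9 reaches half of its change at 46% of the stretch of the path in which the bonds change.

Now O4-H4 and C3-S9 once more: how much of O4-H4 is left, and how much of C3-S9 has formed? On the computed path, 73% into the stretch of the path in which the bonds change, the electronic energy at B3LYP-D3(BJ)/def2-SVP in the gas phase stands at 2.0 kcal/mol above the complex of the two partners; C1-H4 is 1.11 Å long (bond order 0.81), C3-S9 is 2.07 Å long (0.73), O4-H4 is 1.72 Å long (0.10). The point at 73% of that stretch is not the path's end: its energy stands 17.5 kcal/mol above the minimum at the product end of the path. For the step, the calculation gives a reaction energy of -15.5 kcal/mol in electronic energy between the minima at the two ends of the path at B3LYP-D3(BJ)/def2-SVP in the gas phase. Oxidised sulfur needs a larger basis than def2-SVP. B3LYP-D3(BJ)/def2-SVP puts this step's reaction energy too high: on the same geometries ωB97M-V/def2-TZVP gives -23.2 kcal/mol.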